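`O=[S:8]1(=O)[CH2:3][CH:9]=[C:7](c2ncco2)[C@H:2]1c1ccccc1>>O=[S:8]=O.c1ccc(/[CH:2]=[C:7](\c2ncco2)[CH:9]=[CH2:3])cc1`

`O=[S:8]1(=O)[CH2:3][CH:9]=[C:7](C2CC2)[C@H:2]1c1ccccc1>>O=[S:8]=O.c1ccc(/[CH:2]=[C:7](\C2CC2)[CH:9]=[CH2:3])cc1`

As drawn, from left to right, either reaction is a cheletropic loss of sulfur dioxide from a 3-sulfolene to a diene.

One group separates the two structures: C7 bears an oxazol-2-yl group in the oxazol-2-yl member and a cyclopropyl group in the cyclopropyl member. The oxazol-2-yl group is a five-membered ring holding one oxygen and one nitrogen, bound through the carbon between them; the cyclopropyl group is a three-membered ring of carbon atoms. Each reactant is a five-membered cyclic sulfone with two oxygen atoms on its sulfur. Around that ring the atoms run S8, C3, C9, C7, C2 and back to S8. C3 is a methylene carbon, C9 and C7 share the ring's double bond, and C2 is a stereocentre carrying a hydrogen and a phenyl group. In both reactions two bonds break, C3-S8 and C2-S8, and the drawing shows none forming. Among the carbon atoms, C3-C9 rises to a double bond, C7-C2 rises to a double bond, and C9-C7 drops to a single bond. The changed group thus stands on C7, a carbon of the reacting chain that holds no bond to sulfur and is directly bonded to C2, where one of the two breaking bonds ends. The products are sulfur dioxide, made of S8 and its two oxygen atoms, and a diene with C3 as its methylene end, the changed group on C7 and the phenyl group on C2.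

Which barrier is the lower is said only for gaps over 1.0 kcal/mol; every barrier below is an electronic energy in the gas phase; one set of geometries, from B3LYP-D3(BJ)/def2-SVP, serves both levels; the zero of both barriers is the reactant at its lowest located minimum.

The oxazol-2-yl member comes to a barrier of 29.6 kcal/mol at M06-2X/def2-TZVP, the cyclopropyl member to one of 28.2 kcal/mol; between the two lies a gap of 1.4 kcal/mol, the cyclopropyl member being the lower.

At ωB97M-V/def2-TZVP, the oxazol-2-yl member has a barrier of 32.2 kcal/mol and the cyclopropyl member one of 30.7 kcal/mol; the gap is 1.5 kcal/mol, and the lower barrier is the cyclopropyl member's.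

The change from M06-2X/def2-TZVP to ωB97M-V/def2-TZVP moves the oxazol-2-yl member's barrier by +2.6 kcal/mol and the cyclopropyl member's by +2.5 kcal/mol: the gap (the cyclopropyl member's barrier less the oxazol-2-yl member's) goes from -1.4 kcal/mol to -1.5 kcal/mol and so moves by 0.1 kcal/mol.

For the 397 pairs counted in this class, which 293 reactions make up, 2.1 kcal/mol is the median size of a barrier's move and 0.2 kcal/mol that of a gap's; eight of ten gaps move by 0.4 kcal/mol or less; counted over the 240 pairs whose gap is called at M06-2X/def2-TZVP: the same order at ωB97M-V/def2-TZVP in 227, the other order in none, too close to call in 13; the count takes in this pair too.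

For a further pair of this class, the gap at M06-2X/def2-TZVP carries over to ωB97M-V/def2-TZVP as it is, within 0.4 kcal/mol in eight cases of ten; against a gap's 0.2 kcal/mol, a barrier's own median move is 2.1 kcal/mol: twice as much or more; the 0.4 kcal/mol comes from the spread of the gaps' moves and says nothing of the error of either level.

The gap of this pair moves by 0.1 kcal/mol, which lies within the 0.4 kcal/mol that covers eight cases of ten; and the order stands: the lower barrier is the cyclopropyl member's at M06-2X/def2-TZVP and at ωB97M-V/def2-TZVP.

How often such an estimate holds was counted on some computed cases of the class; for further cases it may hold less often.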